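`CC(=O)/[CH:5]=[N+:6](/C)[O-:8].C[C:4](C)=[CH:1]C(F)F`

Both reactions use the same nitrone, `CC(=O)/[CH:5]=[N+:6](/C)[O-:8]`. C5 carries an acetyl group and is double-bonded to N6, which holds a methyl group and the formally negative O8. Both alkene partners have two methyl groups on C4, which is double-bonded to C1. Drawn for the difluoromethyl member, the reaction is `CC(=O)/[CH:5]=[N+:6](/C)[O-:8].C[C:4](C)=[CH:1]C(F)F>>CC(=O)[C@@H:5]1[N:6](C)[O:8][C@H:1](C(F)F)[C:4]1(C)C`. In each case C5-C4 and O8-C1 form, C4-C1 and C5-N6 each drop to a single bond, and a five-membered ring closes through C5, N6, O8, C1 and C4.

The two reactions differ in the alkene. The difluoromethyl member starts from `C[C:4](C)=[CH:1]C(F)F`, the trifluoromethyl member from `C[C:4](C)=[CH:1]C(F)(F)F`. The change is one hydrogen against one fluorine on the carbon attached to C1. That carbon keeps all its bonds; it sits next to C1, an atom of the new ring that takes on the bond to O8. What does this do to the barrier? How do the two new bonds stand at the transition state, what charge sits on C1, and where does the step end?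

The barrier comes first. The level is ωB97M-V/def2-TZVP//B3LYP-D3(BJ)/def2-SVP in the gas phase, the energies are given in electronic energy and a barrier is counted from the separated molecules, unless something else is named. For this pair, from the trifluoromethyl member to the difluoromethyl member the barrier in electronic energy above the separated molecules at ωB97M-V/def2-TZVP//B3LYP-D3(BJ)/def2-SVP in the gas phase goes down by 1.7 kcal/mol, from 17.9 kcal/mol to 16.2 kcal/mol.

Now the transition states. The bond orders are of Wiberg's kind, in the IAO basis and the charges are IAO charges, at B3LYP-D3(BJ)/def2-SVP. In each member the five reacting atoms form a ring, of exo shape, with the acetyl carbonyl group s-trans to the reacting C5-N6 double bond. O8-C1 is the new bond on C1, the atom bearing the changed group, and C5-C4 is the new bond at the other end of the alkene. How far has each come in the two members? At the transition state of the difluoromethyl member, O8-C1 and C5-C4 are about equally far along, and C5-C4 and O8-C1 are about equally far along at the transition state of the trifluoromethyl member. On the position of the saddle point along the path, the transition state is central in both members.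

What of the mean progress of the bonds, the charges on the other reacting atoms and the evenness of the change? The two members are about the same in the mean share of their change in bond order that the two forming bonds have made, the charge on C5, the charge on O8, the charge on C4 and the synchronicity, all at the transition state.

That leaves C1 itself, the atom beside the changed group. In the calculation, the charge on C1 at the transition state of the trifluoromethyl member, -0.14 e, is more negative than that at the transition state of the difluoromethyl member, -0.11 e.

Where does each reaction end? The reaction energy in electronic energy between the separate, relaxed molecules of the two sides at ωB97M-V/def2-TZVP//B3LYP-D3(BJ)/def2-SVP in the gas phase for the difluoromethyl member, -32.2 kcal/mol, is lower than that for the trifluoromethyl member, -29.1 kcal/mol.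

How far does the barrier hang on the method? The barrier in electronic energy above the separated molecules at B3LYP-D3(BJ)/def2-SVP in the gas phase for the trifluoromethyl member, 11.7 kcal/mol, and that for the difluoromethyl member, 11.2 kcal/mol, are about the same.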